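`C[C:4](C)=[S+:6][O-:2].COC(=O)[C:9](OC(C)=O)=[CH2:1]`

Next to the reacting atoms, as drawn: two methyl groups on C4, and on C9 an acetoxy group plus a methyl ester group, in `C[C:4](C)=[S+:6][O-:2].COC(=O)[C:9](OC(C)=O)=[CH2:1]>>COC(=O)[C@:9]1(OC(C)=O)[C:4](C)(C)[S:6][O:2][CH2:1]1`. The step drawn here, read from left to right, is a 1,3-dipolar cycloaddition of a sulfine (a thiocarbonyl oxide) to an alkene.

Start with the sulfine, `C[C:4](C)=[S+:6][O-:2]`. Its three-atom unit is C4, S6, O2: C4 is double-bonded to S6, and S6 carries a single bond to O2, with a formal plus charge on S6 and a formal minus charge on O2. C4 has no hydrogen; its other neighbours are the two methyl carbons.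

The alkene is `[CH2:1]=[C:9](OC(C)=O)C(=O)OC`. Its double bond runs from C9 to C1. C1 is a bare methylene end with two hydrogens and no other substituent. C9 has no hydrogen: it bears the oxygen of the acetoxy group and the carbonyl carbon of the methyl ester group, and both substituents sit on this one alkene carbon.

The labels give the pairing of the ends: the sulfine carbon C4 meets the substituted alkene carbon C9, and the sulfine oxygen O2 meets the methylene end C1. Two bonds form, C4-C9 and O2-C1. C4-S6 drops to a single bond, and C9-C1 drops to a single bond.

New in the product, `COC(=O)[C@@:9]1(OC(C)=O)[CH2:1][O:2][S:6][C:4]1(C)C`, is a five-membered ring of C9, C4, S6, O2 and C1, and the formal charges are gone. C4 now bears its two methyl groups, S6 and C9; C9 bears the acetoxy and ester groups, C4 and C1, with one configuration drawn; S6 is bonded to C4 and O2; C1 is a methylene between O2 and C9.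

Geometries from B3LYP-D3(BJ)/def2-SVP; on them electronic energies in the gas phase, barriers from the separated molecules. From M06-2X/def2-TZVP to ωB97M-V/def2-TZVP this step's barrier goes from 19.3 kcal/mol to 19.3 kcal/mol: by 0.0 kcal/mol. The class's own record, 423 steps computed alike: a median move of +0.3 kcal/mol, eight of ten from -0.3 kcal/mol to +0.8 kcal/mol: this step lies inside that span. A small median move, +0.3 kcal/mol: on a next step of this class computed alike allow for 0.6 kcal/mol around the barrier at M06-2X/def2-TZVP with the median added: so near the sum came to the barrier at ωB97M-V/def2-TZVP in eight of ten or more of these steps. Held against this step: the sum, 19.6 kcal/mol, lies 0.3 kcal/mol from the barrier at ωB97M-V/def2-TZVP, 19.3 kcal/mol: inside the allowance.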